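Which bonds have to be made and which broken in `Cl[C:8]#[N+:1][O-:7].CC(C)(C)[C:6](c1ncco1)=[S:2]>>CC(C)(C)[C@:6]1(c2ncco2)[O:7][N:1]=[C:8](Cl)[S:2]1`?

The step drawn here, read from left to right, is a 1,3-dipolar cycloaddition of a nitrile oxide to a thiocarbonyl group.

C8-S2 and O7-C6 have to be made, and these two new bonds link the two molecules. No bond is gone outright on the product side: S2-C6 drops to a single bond, and C8-N1, a triple bond on the left, is drawn as a double bond on the right.

The nitrile oxide `[O-:7][N+:1]#[C:8]Cl` is a chain of three heavy atoms with a chlorine at its carbon end: chlorine stands on C8, C8 is bonded to N1, and N1 is bonded to O7. N1 bears a formal positive charge and O7 a formal negative charge. The thiocarbonyl partner `CC(C)(C)[C:6](=[S:2])c1ncco1` has two groups at C6 beside S2. One is a tert-butyl group. The other is an oxazole ring, a five-membered ring with one oxygen and one nitrogen, attached through the ring carbon that stands between those two atoms.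

The product `CC(C)(C)[C@:6]1(c2ncco2)[O:7][N:1]=[C:8](Cl)[S:2]1` is a single molecule with no formal charges. It holds a new five-membered ring, whose atoms in order are C6, O7, N1, C8 and S2. C6 now carries four different substituents, O7, S2, the tert-butyl group and the oxazole ring, and it is drawn with one defined configuration. C8 is the ring carbon that bears the chlorine.

The two levels differ in how the energy is computed, not in the structures: the geometries are those of B3LYP-D3(BJ)/def2-SVP; all energies are electronic energies in the gas phase; each reaction energy is taken between the separate, relaxed molecules of the two sides.

This step's reaction energy is -50.0 kcal/mol at M06-2X/def2-TZVP and -54.8 kcal/mol at ωB97M-V/def2-TZVP, a shift of -4.8 kcal/mol.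

For this class (71 counted steps), the median shift is -3.2 kcal/mol and eight of ten fall between -4.5 kcal/mol and -2.2 kcal/mol; among those counted, this step lies under that span.

For a further step in this class, the reaction energy at ωB97M-V/def2-TZVP is estimated as the one at M06-2X/def2-TZVP less 3.2 kcal/mol; 1.3 kcal/mol is the margin, that span's farthest reach from its median; it is the shift's spread that the margin measures: how near either level comes to the true value is another matter.

Worked on this step, -50.0 kcal/mol less 3.2 kcal/mol makes -53.2 kcal/mol; the value computed at ωB97M-V/def2-TZVP is -54.8 kcal/mol; the two values lie 1.6 kcal/mol apart, outside the margin.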